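Let us put on the board what the forecaster could see, and what not. It could see the two reactants, `C[CH:9]=[O:5]` and `C[CH2:4][NH:1]N`, and the single product `C[C@H:9]([O:5][CH2:4]C)[NH:1]N`. It was told which bonds change, and at which level and in which medium the answer was wanted. It saw no energy, no length and no bond order.

We read the drawings ourselves. N1-C9 forms and C4-O5 forms. C4-N1 breaks. C9-O5, drawn double in the aldehyde, drops to a single bond in the product. The four reacting atoms N1, C9, O5 and C4 make a ring of four at the transition state. So the ethyl group stands on nitrogen in the reactant and on oxygen in the product.

Now the forecaster's reasoning. The forecaster pictured C4 held by O5 and N1 from roughly the same side of a saturated carbon. It reasoned that a substitution forced into such a bent arrangement would be very costly. The forecaster thought that the carbonyl oxygen would be a weak nucleophile while still doubly bonded. The forecaster concluded that the barrier should lie well above that of an ordinary addition of an amine to an aldehyde. The forecaster judged that the methyl group on C9 and the amino group on N1 would change this only slightly. The forecaster assumed a balance of bonds close to thermoneutral, and it reasoned that the exchange at C4 would be symmetric. The transition state was therefore expected to be central. C4 was expected to sit roughly between N1 and O5, and the forecaster thought that the forming bond to oxygen would be a little longer than the breaking bond to nitrogen.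

Then we turn to the calculation, geometry ahead of energy. The saddle point shows lengths of 1.51 Å for N1-C9 and 2.17 Å for C4-O5 and 2.19 Å for C4-N1 at the transition state. For the electronic side we need a convention: the bond orders are of Wiberg's kind, in the IAO basis and the charges are IAO charges, at B3LYP-D3(BJ)/def2-SVP on the data set's geometries. At the ethyl carbon the calculation gives a bond order of 0.39 for C4-O5 at the transition state and a bond order of 0.39 for C4-N1. On the two forming bonds: the bond order of C4-O5 at the transition state, 0.39, is smaller than that of N1-C9, 0.88. The old carbonyl bond comes with a bond order of 1.14 for C9-O5 at the transition state. On how far each forming bond has come: N1-C9 stands at 87% of its change in bond order, and C4-O5 stands at 41% of its change in bond order. For the breaking bond, C4-N1 stands at 62% of its change in bond order. And over the set, on average the three forming and breaking bonds stand at 63% of their change in bond order. The charges the calculation gives are O5 with a charge of -0.62 e and C4 with a charge of -0.11 e.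

Now how high is it? A word on bookkeeping: what follows is electronic energy at B3LYP-D3/TZVP in the gas phase wherever nothing else is named, with each barrier counted from the separate reactants, each as the data set optimised it on its own. The energies are the RGD1 data set's own, at B3LYP-D3/TZVP; the set assigned the saddle point to this reaction with a trained classifier and reports no path followed from it at a DFT level; bond orders and charges are ours, at B3LYP-D3(BJ)/def2-SVP on the data set's geometries. For the forward direction the calculation gives a barrier of 58.9 kcal/mol in electronic energy at B3LYP-D3/TZVP in the gas phase (above the separate reactants, each as the data set optimised it on its own). Between the two sides the calculation gives a reaction energy of -9.7 kcal/mol in electronic energy at B3LYP-D3/TZVP in the gas phase (between the molecules of the two sides, each as the data set optimised it on its own). At this level and counted this way, the reaction is more downhill than the near-thermoneutral balance that the forecaster assumed. For the way back the calculation gives a 68.5 kcal/mol reverse barrier in electronic energy at B3LYP-D3/TZVP in the gas phase (above the product as the data set optimised it on its own).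

That leaves the verdicts, item by item. On the height: the blind forecast of 55.0 kcal/mol for the barrier in electronic energy at B3LYP-D3/TZVP in the gas phase (above the separate reactants, each as the data set optimised it on its own) came out 3.9 kcal/mol too low. On the forming bond at the ethyl carbon: the blind forecast of 2.05 Å for C4-O5 at the transition state came out 0.12 Å too short, which counts as a hit. On the breaking bond: the forecast of 2.00 Å for C4-N1 came out 0.19 Å too short. On the look of the saddle point: the blind forecast that the transition state would be central does not hold: the saddle point is late.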